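`C[C@@H]1[C@H](O)[CH2:3][O:6]1`

A: Start with the small ring in which bonds break and form: three atoms, C3, H3a and H3b. In the reactant `C[C@@H]1[C@H](O)[CH2:3][O:6]1` both hydrogens sit on the same carbon, the methylene carbon of a four-membered ring, and that carbon is bonded to the ring oxygen O6.

B: And the products?

A: Dihydrogen, `[H][H]`, and what is left of the ring, `C[C@@H]1[C@H](O)[C-:3]=[O+:6]1`. As drawn, C3 then carries a negative formal charge and O6 a positive one. The methyl group and the hydroxyl group stay where they are, on the other two ring carbons.

B: So list the bonds.

A: C3-H3a breaks. C3-H3b breaks. H3a-H3b forms. O6-C3 rises to a double bond in the drawing.

B: Then I have three questions. Where on the path does the transition state lie? How do the two hydrogens stand relative to the carbon and to each other along the way? And how high is the climb?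

A: Two conventions before any number. On the bonds, by bond order is meant the Wiberg bond order in the IAO basis, by charge the IAO charge. On the energies, barriers are counted from the minimum at the reactant end of the path; unless something else is named they are given in electronic energy, in the gas phase, at B3LYP-D3(BJ)/def2-SVP.

B: Good. Take a point on the reactant side, and look at each hydrogen's distance to C3 and at the gap between the two hydrogens.

A: The calculation gives this much: at 22% of the stretch of the path in which the bonds change the electronic energy at B3LYP-D3(BJ)/def2-SVP in the gas phase is 70.2 kcal/mol above the minimum at the reactant end of the path, with H3a-H3b at 1.43 Å (bond order 0.04), C3-H3a at 1.72 Å (0.68), C3-H3b at 1.11 Å (0.88).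

B: Now the top. Where is it?

A: According to the calculation, the transition state comes at 48% of the stretch of the path in which the bonds change. By the same measure, judged by how far the bond changes have come, the transition state is central.

B: What does each of the three bonds show when its own change is followed?

A: Taking the carbon-hydrogen bonds in turn, C3-H3a is half changed at 44% of the stretch of the path in which the bonds change, and C3-H3b is half changed at 52% of that stretch. For the new bond, H3a-H3b is half changed at 52% of that stretch.

B: Is anything settled about the bonds at the top itself?

A: For one pair, yes: at the transition state, C3-H3b and H3a-H3b are about equally far along. As for the course as a whole, the path runs in one stage.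

B: And the height?

A: The calculation finds an 85.7 kcal/mol barrier in electronic energy above the minimum at the reactant end of the path at B3LYP-D3(BJ)/def2-SVP in the gas phase. Energies recomputed on the same geometries give a 90.2 kcal/mol barrier in electronic energy above the minimum at the reactant end of the path at ωB97M-V/def2-TZVP//B3LYP-D3(BJ)/def2-SVP in the gas phase.

B: Last, the product side. Look at the dihydrogen unit, at what still ties it to C3, and at the energy there.

A: In the calculation, at 96% of the stretch of the path in which the bonds change the electronic energy at B3LYP-D3(BJ)/def2-SVP in the gas phase is 78.1 kcal/mol above the minimum at the reactant end of the path, with H3a-H3b at 0.78 Å (bond order 0.90), C3-H3a at 2.66 Å (0.07), C3-H3b at 2.00 Å (0.08).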